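Looking at the two structures on the board, the forecaster thought at once of a six-membered ring closing in a single cycloaddition, with the carbonyl group as the two-atom piece and the four-carbon chain as the other. Let us fix the names before we go on: partner A is `[CH2:5]=[CH:3]/[CH:9]=[CH:8]/OC(C)=O`, which bears C3, C5, C8 and C9, and partner B is `C=C[CH:7]=[O:6]`, which bears O6 and C7. As drawn, C8-C7 forms and C5-O6 forms. C9-C3 rises to a double bond, while C8-C9, C3-C5 and C7-O6 each drop to a single bond. The ester oxygen stands on C8.

The forecaster reasoned that this ester oxygen should push electron density toward the other end of the chain, C5. It reasoned that C5 would normally go for the carbonyl carbon C7. Here C5 is joined to O6 and C8 to C7, so the forecaster expected the polarisation of the two molecules to work against the bonds that have to form. The forecaster judged a plain aldehyde carbonyl to be a poor partner for such a ring closure, and it expected the cost of bringing two molecules together to add to the free energy. On the geometry, the forecaster argued that the carbon-carbon contact should build up readily at a carbonyl carbon. The carbon-oxygen contact was expected to stay long, since the forecaster thought the carbonyl oxygen reluctant to bind and the conjugation with the neighbouring vinyl group costly to give up. With both contacts pictured as still stretched, the forecaster expected a transition state that is central.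

Now we let the calculation speak, geometry to begin with. The reacting atoms form a ring of six atoms at the exo saddle point, and the path runs in one stage. For the carbon-carbon contact the optimised structure has a C8-C7 distance of 2.16 Å at the transition state. The forecast of 2.05 Å for C8-C7 was 0.11 Å too short, which counts as a hit. Across the ring we find a C5-O6 distance of 1.89 Å. On this second contact, the forecast of 2.30 Å for C5-O6 was 0.41 Å too long.

How far have the bonds come at that point? A word on definitions: charges are IAO charges and bond orders are Wiberg bond orders in the IAO basis, at B3LYP-D3(BJ)/def2-SVP. By that count C8-C7 stands at 40% of its change in bond order at the transition state, and C5-O6 stands at 47% of its change in bond order. Averaged, the two forming bonds have made 43% of their change in bond order on average. As for where the saddle point lies along the way, the blind forecast that the transition state would be central holds: the transition state is central.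

That leaves the height of the climb. Our convention: what follows is free energy (low modes after Grimme, 1 M) at M06-2X/def2-TZVP on geometries from B3LYP-D3(BJ)/def2-SVP in the gas phase wherever nothing else is named, with each barrier counted from the separated molecules. We can take the electronic part apart, and the 28.2 kcal/mol of electronic energy to distort partner A, the 11.0 kcal/mol of electronic energy to distort partner B and the electronic interaction energy of -17.9 kcal/mol between them add up to the barrier of 21.3 kcal/mol in electronic energy above the separated molecules at B3LYP-D3(BJ)/def2-SVP in the gas phase. In free energy the computed climb comes out as a barrier of 40.4 kcal/mol in free energy (low modes after Grimme, 1 M) above the separated molecules at M06-2X/def2-TZVP//B3LYP-D3(BJ)/def2-SVP in the gas phase. The blind forecast of 32.0 kcal/mol for the barrier in free energy (low modes after Grimme, 1 M) above the separated molecules at M06-2X/def2-TZVP//B3LYP-D3(BJ)/def2-SVP in the gas phase was 8.4 kcal/mol too low.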